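Study notes on one sulfoxide, for later. Read the structures first. The reaction as drawn: `C[S@:5](=[O:7])[CH2:1][CH2:3]c1cccc(Cl)c1>>C[S:5][OH:7].Clc1cccc([CH:3]=[CH2:1])c1`. S5 carries a methyl group, O7 and the methylene carbon C1, and S5 is drawn with a defined configuration. C1 is joined to C3. C3 carries the chlorophenyl ring and H3, the one hydrogen that moves. So the reacting atoms form a chain: O7 on S5, S5 on C1, C1 on C3, H3 on C3. As drawn, from left to right, this step is a sulfoxide syn elimination. Comparing the two sides, H3-O7 forms, H3-C3 breaks and C1-S5 breaks. That is one bond forming and two breaking. Two molecules leave the step. One is `C[S:5][OH:7]`, where S5 keeps its methyl group and O7, and O7 now carries the former H3. The other is `[CH2:1]=[CH:3]c1cccc(Cl)c1`, where the chlorophenyl ring stays on C3. C3-C1 rises to a double bond and S5-O7 drops to a single bond, as the drawn structures show.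

Two things are open for me here: where the transition state lies, and how the bonds move relative to each other. Conventions for these notes come next. Bond orders are Wiberg bond orders in the IAO basis. The level is B3LYP-D3(BJ)/def2-SVP in the gas phase and the energies are given in electronic energy, unless something else is named; a barrier is counted from the minimum at the reactant end of the path. The path runs in one stage.

Where on that path does the transition state lie? The transition state comes at 43% of the stretch of the path in which the bonds change. There the atoms to watch are H3, C3 and O7, and also C1 and S5. 43% into the stretch of the path in which the bonds change, the electronic energy at B3LYP-D3(BJ)/def2-SVP in the gas phase stands at 21.8 kcal/mol above the minimum at the reactant end of the path; H3-O7 is 1.26 Å long (bond order 0.43), H3-C3 is 1.36 Å long (0.44), C1-S5 is 2.32 Å long (0.48). The climb to this point comes out as a barrier in electronic energy above the minimum at the reactant end of the path at B3LYP-D3(BJ)/def2-SVP in the gas phase that comes to 21.8 kcal/mol. Right beside it stands a barrier in electronic energy above the minimum at the reactant end of the path at ωB97M-V/def2-TZVP//B3LYP-D3(BJ)/def2-SVP in the gas phase that comes to 32.4 kcal/mol.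

How far have the three forming and breaking bonds come at this point, by bond order? The three forming and breaking bonds have made 49% of their change in bond order at the transition state, on average: by that measure (under 40% early, over 60% late) it is central; where it lies on the way, in per cent of the stretch, is another measure.

Now the hydrogen. Do H3-C3 and H3-O7 change as a pair, or one after the other? Along the path H3-C3 and H3-O7 change together. And at the transition state, does either of these two bonds stand further along? H3-C3 and H3-O7 are about equally far along at the transition state. Where does each of the three bonds pass the midpoint of its change? H3-C3 reaches half of its change at 42% of the stretch of the path in which the bonds change, H3-O7 reaches half of its change at 43% of that stretch, and C1-S5 reaches half of its change at 45% of that stretch.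

Then to the closing part of the stretch, with H3-O7, H3-C3 and C1-S5 in view again. 99% into the stretch of the path in which the bonds change, the electronic energy at B3LYP-D3(BJ)/def2-SVP in the gas phase stands at 5.5 kcal/mol above the minimum at the reactant end of the path; H3-O7 is 0.98 Å long (bond order 0.81), H3-C3 is 1.99 Å long (0.05), C1-S5 is 2.83 Å long (0.08). At 99% of that stretch the path is not yet at its end: the energy there lies 4.4 kcal/mol above the minimum at the product end of the path. The calculation finds a reaction energy in electronic energy between the minima at the two ends of the path at B3LYP-D3(BJ)/def2-SVP in the gas phase that comes to 1.1 kcal/mol. A basis as small as def2-SVP describes oxidised sulfur poorly. On the same geometries the more reliable ωB97M-V/def2-TZVP gives this step a reaction energy of +10.7 kcal/mol.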